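`O=C1CC[N+:7](=[CH2:4])[N-:2]1.C[CH:8]=[CH2:1]>>C[C@@H:8]1[CH2:4][N:7]2CCC(=O)[N:2]2[CH2:1]1`

`O=C1CC[N+:7](=[CH2:4])[N-:2]1.C[Se][CH:8]=[CH2:1]>>C[Se][C@@H:8]1[CH2:4][N:7]2CCC(=O)[N:2]2[CH2:1]1`

Taken from left to right as drawn, each of the two reactions is a 1,3-dipolar cycloaddition of an azomethine imine to an alkene.

One group separates the two: the methyl member, drawn first, has a methyl group on C8 of the alkene, and the methylseleno member, drawn second, has a methylseleno group there, attached through selenium. Left-hand side, in both members: two separate molecules, the azomethine imine and the alkene. The azomethine imine is a five-membered ring with a carbonyl group in it. Its reacting atoms: C4, a methylene end double-bonded to the positively charged N7, and the negatively charged N2, bonded to N7. In the alkene, C8 is double-bonded to the terminal C1. Right-hand side: one molecule, with two five-membered rings sharing a nitrogen-nitrogen bond. The bond changes are common to both members. C4-C8 forms, and N2-C1 forms. C4-N7 drops to a single bond, C8-C1 drops to a single bond, and the formal charges on N7 and N2 are gone. The changed group sits directly on C8, an atom whose bonds change, on both sides: on the left C8 is an alkene carbon, and on the right it is a saturated ring carbon holding the new C4-C8 bond.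

Right-hand side less left-hand side, taken between the separate, relaxed molecules of the two sides: that is either member's reaction energy; the structures of reactants and products were optimised once, at B3LYP-D3(BJ)/def2-SVP, and both levels use them; lower means further towards the negative; at 1.0 kcal/mol or less apart, two reaction energies are too close to call; neither the kind of energy nor the medium changes: each number is an electronic reaction energy in the gas phase.

At B3LYP-D3(BJ)/def2-SVP the methyl member shows a reaction energy of -42.2 kcal/mol, the methylseleno member one of -43.0 kcal/mol; with a difference of 0.8 kcal/mol no lower member is named.

The reaction energies at ωB97M-V/def2-TZVP are -44.5 kcal/mol (the methyl member) and -46.3 kcal/mol (the methylseleno member); the two differ by 1.8 kcal/mol, with the methylseleno member the lower.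

Run the methylseleno member's reaction forwards and the methyl member's backwards, on paper: the energy of that exchange is the methylseleno member's reaction energy less the methyl member's.

As the level changes, the methyl member's reaction energy shifts by -2.3 kcal/mol, the methylseleno member's by -3.3 kcal/mol; the difference reads -0.8 kcal/mol at B3LYP-D3(BJ)/def2-SVP and -1.8 kcal/mol at ωB97M-V/def2-TZVP and so changes by 1.0 kcal/mol.

For this class the count runs over 288 pairs, which draw on 303 reactions: a pair's difference changes by a median of 0.5 kcal/mol, against 2.0 kcal/mol for a reaction energy alone, both as sizes; in eight pairs out of ten the change is 1.0 kcal/mol or less; 200 pairs can be ranked at B3LYP-D3(BJ)/def2-SVP, and at ωB97M-V/def2-TZVP the ranking is unchanged in 180, reversed in none and lost, as too close, in 20; the pairs counted for the class include this pair.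

Given a further pair from this class, take the difference as it stands at B3LYP-D3(BJ)/def2-SVP and use that value at ωB97M-V/def2-TZVP: eight pairs out of ten stay within 1.0 kcal/mol; in 180 of the 200 ranked pairs the lower member stays the same; a difference changes by 0.5 kcal/mol in the median, a reaction energy on its own shifts by 2.0 kcal/mol: at least twice as much; whether either level is right in itself, these counts do not say.

This pair's own difference changes by 1.0 kcal/mol between the two settings, within the rule's 1.0 kcal/mol; the call is too close at B3LYP-D3(BJ)/def2-SVP; at ωB97M-V/def2-TZVP the lower reaction energy belongs to the methylseleno member.

How often such an estimate holds was counted on some computed cases of the class; for further cases it may hold less often.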